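A: Here is the step as drawn: `CC/C=C/Oc1c(OC)ccc(N(C[CH:2]=[CH2:5])C(=O)N[C@@H](C)c2ccccc2)[c:6]1>>CC/C=C/Oc1c(OC)ccc2[c:6]1[CH2:5][CH:2]CN2C(=O)N[C@@H](C)c1ccccc1`.

B: Name the bonds that change.

A: C5-C6 forms. C5-C2 turns into a single bond. No bond is drawn as breaking.

B: What does each reacting atom carry?

A: C6 is the radical carbon of the benzene ring in the reactant, and it stands between the carbon bearing nitrogen and the carbon bearing the butenyloxy group. C5 is the terminal methylene of the allyl group. C2 is its inner carbon, joined to the methylene on nitrogen. That nitrogen also carries the urea carbonyl, whose other nitrogen bears the chiral phenylethyl group.

B: And in the product?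

A: C2 carries the unpaired electron, and C5 and C6 are joined in a ring that holds the nitrogen.

B: What kind of step is that?

A: The step is an attack of an aryl radical on an allyl group that closes a six-membered ring.

B: Two questions, then. How far apart are C5 and C6 in the transition structure, and how long is the alkene bond there?

A: The calculation gives a C5-C6 length of 2.35 Å in the transition state, alongside a C5-C2 distance of 1.34 Å in the transition state.

B: What are the values on either side of that picture?

A: The drawn double bond has a C5-C2 distance of 1.32 Å at the reactant end. On the other side stand a C5-C6 distance of 1.51 Å in the path's last minimum and a C5-C2 distance of 1.49 Å at the product end.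

B: How high is the barrier?

A: Now the energies: the measure is gas-phase electronic energy, from the starting minimum. Energies and geometries were produced by OrbMol v2, a neural network potential. This step has a 2.2 kcal/mol barrier. The barrier comes from a single initial conformer.

B: And where does the step come out?

A: The step closes with a reaction energy that comes to -42.1 kcal/mol from one end of the path to the other. The potential approximates ωB97M-V in def2-TZVPD.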